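At first sight the forecaster thought of one double bond with a different group on each end. The reaction as drawn is `F[C:9]([CH:5]=[CH2:1])=[CH2:2].CO/[CH:7]=[CH:4]/C#N>>CO[C@H:7]1[CH2:2][C:9](F)=[CH:5][CH2:1][C@@H:4]1C#N`. As drawn, from left to right, this step is a Diels-Alder reaction. Partner A is `[CH2:1]=[CH:5][C:9](=[CH2:2])F`, which bears C1, C2, C5 and C9, and partner B is `CO/[CH:7]=[CH:4]/C#N`, which bears C4 and C7.

Start with what the drawing shows. Partner B has a cyano group on C4 and a methoxy group on C7, and partner A has its fluorine on C9. Two bonds form, C1-C4 and C2-C7, and they close a six-membered ring. In that ring C5-C9 rises to a double bond, while C1-C5, C9-C2 and C4-C7 each drop to a single bond.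

The forecaster reasoned that the cyano group withdraws and the methoxy group donates, so that partner B should be a somewhat sluggish reactant. For the barrier, the forecaster reasoned from a simpler pair lacking these groups, and it expected the methoxy group and the fluorine each to add a little. The fluorine's weak lone-pair donation should make C2 the more nucleophilic end of partner A. C7 should carry the larger empty-orbital coefficient. The forecaster concluded that C2-C7 would be the shorter forming bond and that C1-C4 would be the longer. The transition state should be central in character, midway between the reactants and the product.

Now to the calculation, which locates a saddle point with a single imaginary frequency of 544i cm-1. Before any energy, the frontier orbitals of the two molecules can be set side by side: the gap from the HOMO of partner A to the LUMO of partner B at B3LYP-D3(BJ)/def2-SVP, 5.6 eV, and the gap from the HOMO of partner B to the LUMO of partner A at B3LYP-D3(BJ)/def2-SVP, 5.5 eV, are about the same.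

For the energies, unless something else is named, barriers are counted from the separated molecules and given in electronic energy, in the gas phase, at B3LYP-D3(BJ)/def2-TZVP//B3LYP-D3(BJ)/def2-SVP. The transition state computed for this step is the endo one. Reaching the saddle point means bending both molecules out of their relaxed shapes, and the electronic distortion energy of partner A at B3LYP-D3(BJ)/def2-SVP in the gas phase, 22.0 kcal/mol, is larger than that of partner B, 14.7 kcal/mol. The 22.0 kcal/mol of electronic energy to distort partner A, the 14.7 kcal/mol of electronic energy to distort partner B and the electronic interaction energy of -16.6 kcal/mol between them add up to the barrier of 20.1 kcal/mol in electronic energy above the separated molecules at B3LYP-D3(BJ)/def2-SVP in the gas phase. The step comes with a barrier that comes to 23.1 kcal/mol in electronic energy above the separated molecules at B3LYP-D3(BJ)/def2-TZVP//B3LYP-D3(BJ)/def2-SVP in the gas phase, and the blind forecast of 22.0 kcal/mol for the barrier in electronic energy above the separated molecules at B3LYP-D3(BJ)/def2-TZVP//B3LYP-D3(BJ)/def2-SVP in the gas phase was 1.1 kcal/mol too low, which counts as a hit. Once the ring is closed, the two sides of the reaction stand apart by a reaction energy of -31.5 kcal/mol in electronic energy between the separate, relaxed molecules of the two sides at B3LYP-D3(BJ)/def2-TZVP//B3LYP-D3(BJ)/def2-SVP in the gas phase.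

Next, the geometry of the two new bonds. The optimised saddle point has C1-C4 at 2.20 Å at the transition state. The forecast of 2.38 Å for C1-C4 was 0.18 Å too long. The other new bond appears as C2-C7 at 2.27 Å. The forecast of 2.18 Å for C2-C7 was 0.09 Å too short, which counts as a hit. But the guess that C2-C7 would be the shorter forming bond does not hold: C1-C4 is slightly shorter at the saddle point. For comparison, the finished ring has C1-C4 at 1.54 Å at the product end of the path and C2-C7 at 1.54 Å.

That leaves the look of the transition state. To follow the bonds along the path, note that by bond order is meant the Wiberg bond order in the IAO basis, by charge the IAO charge, at B3LYP-D3(BJ)/def2-SVP. For the new bonds, the bond order of C1-C4 at the transition state, 0.37, and that of C2-C7, 0.36, are about the same. The three bonds drawn double in the reactants show a bond order of 1.48 for C1-C5 at the transition state, a bond order of 1.45 for C9-C2 and a bond order of 1.36 for C4-C7. The middle bond of partner A has a bond order of 1.35 for C5-C9. In the motion across the saddle point, C1-C4 makes up 51% of the stretching of the two forming bonds in the imaginary mode, and C2-C7 makes up 49% of the stretching of the two forming bonds in the imaginary mode. Along the path the bonds change in one stage. C1-C4 has covered 38% of the way to its product bond order at the transition state, and C2-C7 has covered 37% of the way to its product bond order. On average the two forming bonds stand at 37% of their change in bond order. The blind forecast that the transition state would be central does not hold: the saddle point is early. On the same geometries the more reliable ωB97M-V/def2-TZVP gives this step a barrier of 25.8 kcal/mol and a reaction energy of -41.1 kcal/mol.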